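How far along its path does the saddle point of this step lie, and does that go with its class?

Let us begin with what the drawing offers: the groups on and beside the atoms that react. The reactant is `Fc1c(F)c(F)c([N:3]2[C:8](c3ccccc3)=[CH:9][C:5](=[O:6])[C:10]2=[O:4])c(F)c1F`. Its ring has five members: N3, C8, C9, C5 and C10. N3 carries a pentafluorophenyl group, in which each of the five ring carbons beside the point of attachment and beyond it bears a fluorine. C8, the neighbour of N3 on one side, carries a phenyl group. C9 carries one hydrogen and is double-bonded to C8. C5 is a ketone carbon bearing O6. C10 is a carbonyl carbon bearing O4, and it stands between N3 and C5. The ring therefore holds two carbonyl groups on adjacent atoms, and the one at C10 is bonded to the ring nitrogen, which is the atom with the pentafluorophenyl group.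

The whole step as drawn is `Fc1c(F)c(F)c([N:3]2[C:8](c3ccccc3)=[CH:9][C:5](=[O:6])[C:10]2=[O:4])c(F)c1F>>Fc1c(F)c(F)c(/[N:3]=[C:8](\c2ccccc2)[CH:9]=[C:5]=[O:6])c(F)c1F.[C-:10]#[O+:4]`.

As drawn, from left to right, this step is a loss of carbon monoxide from a pyrrole-2,3-dione to an imidoylketene.

Now let us walk through the bonds. Two bonds break, N3-C10 and C10-C5, and both of them end at C10. That carbon leaves with O4 as carbon monoxide, `[C-:10]#[O+:4]`, and C10-O4 rises to a triple bond. No bond forms between atoms that were apart in the reactant; each remaining change is a change of order along the atoms left behind. What stays is the open chain `Fc1c(F)c(F)c(/[N:3]=[C:8](\c2ccccc2)[CH:9]=[C:5]=[O:6])c(F)c1F`. Read it from the nitrogen end. N3-C8 rises to a double bond. C9-C8 drops to a single bond. C5-C9 rises to a double bond. O6 is drawn double-bonded to C5 on both sides of the arrow, and C5 now stands at the end of the chain, bonded to C9 and O6 alone. The pentafluorophenyl group stays on N3, the phenyl group stays on C8, and the hydrogen stays on C9. What remains to ask is how far N3-C10 and C10-C5 have come at the saddle point.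

Energies are electronic, at B3LYP-D3(BJ)/def2-SVP in the gas phase, counted from the minimum at the reactant end of the path; how far a bond has come means the share made of its change in Wiberg bond order between the path's two ends.

This step's barrier is 38.9 kcal/mol and its reaction energy +30.4 kcal/mol.

The saddle point has N3-C10 at 2.12 Å (bond order 0.28) and C10-C5 at 2.22 Å (bond order 0.27).

The 182 steps of its class, computed alike, have a median of 74% for how far the two breaking bonds have come at the saddle point, and eight of ten lie between 71% and 77%; here it is 72% on the mean: this step lies at the lower edge of that span, within a point of its end.

Cut in two at their median reaction energy, +37.8 kcal/mol, these steps part so: the less uphill half has its saddle points at a median of 73%, the other half at 75%: in this class the bonds have come less far at the saddle points of the less uphill steps; this step is of the less uphill half.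

Three classes computed alike, in the order of their median reaction energies, each with that median and with the median of how far the bonds have come at its saddle points: a transfer of two hydrogens from a dihydroarene to an alkene, drawn as one step, 33 steps: -39.0 kcal/mol, 40%; a 4 pi electrocyclic ring closure of a pentadienyl cation, 180 steps: -21.1 kcal/mol, 29%; this step's class, 182 steps: +37.8 kcal/mol, 74%.

Eight of ten or more of the steps of this step's class keep within 3 points of its median; allow for as much on a next step of the class; less far the less uphill that next step is. This step's reaction energy is better taken from ωB97M-V/def2-TZVP, which on the same geometries gives +22.2 kcal/mol. At ωB97M-V/def2-TZVP the median reaction energy for this step's class would be about +29 kcal/mol in place of +37.8 kcal/mol.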